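I start with the drawing, `C[B:1](C)[C@@H:4]1[CH:6]=[CH:3][CH:5]=[C:8]1C(F)(F)F`. The ring has five carbons. The dimethylboryl group, with boron B1, sits on C4. C4 carries that boron and one hydrogen, so it is the saturated ring carbon. C4 has two ring neighbours, C6 and C8. C6 carries only hydrogen. C8 carries the trifluoromethyl group. The two ring double bonds are C6-C3 and C5-C8. C3 and C5 carry hydrogen and link them. So boron has two neighbouring carbons to move to, and I take them one at a time.

Move to C6. This is the shift away from the group, `C[B:1](C)[C@@H:4]1[CH:6]=[CH:3][CH:5]=[C:8]1C(F)(F)F>>C[B:1](C)[C@H:6]1[CH:4]=[C:8](C(F)(F)F)[CH:5]=[CH:3]1`. B1-C6 forms and B1-C4 breaks. C4-C8 and C3-C5 each rise to a double bond. C6-C3 and C5-C8 each drop to a single bond. The trifluoromethyl group stays on a doubly bonded ring carbon, as in `CB(C)[C@@H]1C=CC(C(F)(F)F)=C1`.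

Move to C8. This is the shift onto the substituted carbon, `C[B:1](C)[C@H:4]1[CH:6]=[CH:3][CH:5]=[C:8]1C(F)(F)F>>C[B:1](C)[C@@:8]1(C(F)(F)F)[CH:4]=[CH:6][CH:3]=[CH:5]1`. The reactant is drawn here as the mirror image of the one above, but either enantiomer can take either path. B1-C8 forms and B1-C4 breaks. C4-C6 and C5-C3 each rise to a double bond. C8-C5 and C3-C6 each drop to a single bond. Boron and the trifluoromethyl group now share one ring carbon, as in `CB(C)C1(C(F)(F)F)C=CC=C1`.

So the step is the same kind of move twice, and only the receiving carbon differs. What would one expect from the structures alone? The forecaster pictured boron bridging two ring carbons at the transition state. It reasoned that the bridge would depend on the density the receiving carbon could offer. The forecaster argued that the trifluoromethyl group would pull density out of the diene, and that C8 would lose the most. It thought that boron arriving at C8 would be forced against a group already sitting there. The forecaster judged that C6 would meet none of these penalties. The forecaster expected that the shift away from the group would have the lower barrier. The forecaster guessed a figure for the gap as well.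

Now I need energies. Unless something else is named, an energy here is an electronic energy at ωB97M-V/def2-TZVP on geometries from B3LYP-D3(BJ)/def2-SVP in the gas phase, and a barrier is counted from the minimum at the reactant end of the path. On the two barriers: the blind forecast that the shift away from the group path would have the lower barrier holds: the barrier in electronic energy above the minimum at the reactant end of the path at ωB97M-V/def2-TZVP//B3LYP-D3(BJ)/def2-SVP in the gas phase on the shift onto the substituted carbon path, 7.8 kcal/mol, is higher than that on the shift away from the group path, 5.5 kcal/mol. The blind forecast of 5.0 kcal/mol for the gap by which the shift away from the group path would lie below the other, both barriers taken in electronic energy above the minimum at the reactant end of the path at ωB97M-V/def2-TZVP//B3LYP-D3(BJ)/def2-SVP in the gas phase, came out 2.7 kcal/mol too large. The shift away from the group path is favoured over the shift onto the substituted carbon path, of the paths computed: the barrier in electronic energy above the minimum at the reactant end of the path at ωB97M-V/def2-TZVP//B3LYP-D3(BJ)/def2-SVP in the gas phase of the shift away from the group path lies 2.3 kcal/mol below that of the shift onto the substituted carbon path.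

I commit to those numbers and go to the two transition states. Bond orders are Wiberg bond orders in the IAO basis and charges are IAO charges, at B3LYP-D3(BJ)/def2-SVP. Where on each path does the saddle point stand? The transition state is central in both paths. How far have the bonds to boron moved there? The mean share of their change in bond order that the two forming and breaking bonds have made at the transition state of the shift onto the substituted carbon path, 49%, is smaller than that at the transition state of the shift away from the group path, 56%. And how well matched is the change across the bonds of each path? The synchronicity at the transition state of the shift onto the substituted carbon path, 0.85, is smaller than that at the transition state of the shift away from the group path, 0.93.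

Charges come next. The two paths are about the same in the charge on B1 and the charge on C4, all at the transition state. I turn to the receiving carbon on each path. I read a charge of -0.11 e on C8 at the transition state of the shift onto the substituted carbon path beside a charge of -0.19 e on C6 at the transition state of the shift away from the group path.

Now the two ends of each path. The reaction energy in electronic energy between the minima at the two ends of the path at ωB97M-V/def2-TZVP//B3LYP-D3(BJ)/def2-SVP in the gas phase on the shift onto the substituted carbon path, 1.6 kcal/mol, and that on the shift away from the group path, 1.5 kcal/mol, are about the same.

I finish with the barriers on the energies of the geometry calculation itself. The shift onto the substituted carbon has a barrier of 8.5 kcal/mol in electronic energy above the minimum at the reactant end of the path at B3LYP-D3(BJ)/def2-SVP in the gas phase on the shift onto the substituted carbon path. The shift away from the group has a barrier of 6.6 kcal/mol in electronic energy above the minimum at the reactant end of the path at B3LYP-D3(BJ)/def2-SVP in the gas phase on the shift away from the group path.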